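`[Pd+:5]([c:1]1cccc(NC(=O)Nc2c(C)cccc2C)c1)(<-[P:2](C(C)(C)C)(C(C)(C)C)C(C)(C)C)<-[OH:6][B-:4](O)(O)[c:3]1cccs1`

Next to the metal Pd5 sit an aryl ring attached at C1, a phosphorus donor at P2, and the hydroxyl oxygen O6 of a boronate, which gives both electrons of its bond to the metal. The aryl ring carries, at a meta position, a urea whose far nitrogen holds a dimethylphenyl ring. Boron B4 holds O6, further hydroxyl groups and a thiophene ring attached through C3; it bears the negative charge, and Pd5 bears the positive one. The step is drawn here: `[Pd+:5]([c:1]1cccc(NC(=O)Nc2c(C)cccc2C)c1)(<-[P:2](C(C)(C)C)(C(C)(C)C)C(C)(C)C)<-[OH:6][B-:4](O)(O)[c:3]1cccs1>>[Pd:5]([c:1]1cccc(NC(=O)Nc2c(C)cccc2C)c1)(<-[P:2](C(C)(C)C)(C(C)(C)C)C(C)(C)C)([c:3]1cccs1)<-[OH:6][B:4](O)O`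

The phosphine is tri-tert-butylphosphine, bound through P2. In the end structure, B4 is a neutral boric acid unit still attached to Pd5 through O6, and the metal carries no charge. What happens here is an aryl transfer from boron to palladium (a transmetalation). Which bonds change? One bond is made, Pd5-C3, and one is lost, C3-B4. How are the atoms on the metal arranged at the top of the path? At the saddle point the four atoms on Pd5 pair off, C3 across from P2 and O6 across from C1. The other arrangement of the groups round palladium was not computed. How far has the exchange of bonds gone at the saddle point, and what happens to the boron centre? Does the rest of the metal's surroundings hold its shape? What does the passage cost in energy?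

Pd5-C3 moves from 2.32 Å through 2.13 Å at the saddle point to 2.03 Å. C3-B4 goes from 1.66 Å at the start to 1.98 Å at the saddle point. The total of the angles between the oxygens at B4 moves from 331° through 343° at the saddle point to 360°. Pd5-P2 goes from 2.35 Å at the start to 2.39 Å at the saddle point and to 2.47 Å at the end. Pd5-C1 is 1.96 Å at the start, 1.97 Å at the saddle point and 1.97 Å at the end. At the start the angle C1-Pd5-O6 is 167°, at the saddle point 162°, at the end 163°.

Read each energy as a gas-phase electronic energy and each barrier as the height above the first minimum. The numbers come from OrbMol v2, a neural network potential that learned from ωB97M-V/def2-TZVPD calculations; only one starting conformer was followed. The step crosses a barrier of 6.6 kcal/mol, and the end structure faces a return barrier of 10.6 kcal/mol. Counted from the start, the final form is 4.0 kcal/mol lower.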